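`C[C:8]1=[C:9](C)[C@@H:6]2CC[C@H:2]1[C:7]2=[O:1]>>C[C:8]1=[CH:2]CC[CH:6]=[C:9]1C.[C-:7]#[O+:1]`

`C[C:8]1=[C:9](c2cccc(F)c2)[C@@H:6]2CC[C@H:2]1[C:7]2=[O:1]>>C[C:8]1=[CH:2]CC[CH:6]=[C:9]1c1cccc(F)c1.[C-:7]#[O+:1]`

The two reactions shown share their class: either one, taken from left to right as drawn, is a cheletropic loss of carbon monoxide from a cyclic ketone to a diene.

The methyl member and the 3-fluorophenyl member share one frame: each starts as a single bridged ketone and ends as two molecules, a six-membered carbon ring with two double bonds and carbon monoxide. The left-hand side is a six-membered carbon ring with one double bond and a carbonyl carbon bridging across it. That bridging carbon is C7; it carries O1 and is bonded to C2 and C6. C8 and C9 hold the ring double bond, with C8 bonded to C2 and C9 bonded to C6, and two methylene groups complete the ring between C2 and C6. C8 carries a methyl group in each member.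

On the right-hand side, C7 and O1 stand apart from the ring as carbon monoxide. Two bonds break: C6-C7 and C2-C7. C7-O1 is drawn double on the left and triple on the right. In the ring, C8-C2 rises to a double bond, C6-C9 rises to a double bond, and C9-C8 drops to a single bond.

The one group that changes from member to member sits on C9: a methyl group in the methyl member, a 3-fluorophenyl group in the 3-fluorophenyl member. C9 is itself an atom whose bonds change, and it is bonded to C6, one of the two atoms that part from C7. The group stands on C9 on both sides: on the left C9 has its double bond to C8, on the right to C6. The fluorine is on the phenyl ring, meta to the carbon bonded to C9.

Both reaction energies are defined alike: the difference between the separate, relaxed molecules of the two sides, with the left-hand side subtracted; the four reaction energies are electronic energies, computed at B3LYP-D3(BJ)/def2-SVP; the four numbers rest on the structures optimised in the gas phase; lower means further towards the negative; at 1.0 kcal/mol or less apart, two reaction energies are too close to call.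

The reaction energies in the gas phase are 12.9 kcal/mol (the methyl member) and 14.1 kcal/mol (the 3-fluorophenyl member): a difference of 1.2 kcal/mol, and the methyl member lies lower.

The methyl member has a reaction energy of 14.1 kcal/mol in a conductor-like polarizable continuum model of toluene, the 3-fluorophenyl member one of 15.4 kcal/mol: the methyl member is lower in reaction energy by 1.3 kcal/mol.

The difference, the 3-fluorophenyl member's reaction energy less the methyl member's, is what a formal exchange would cost or give: the 3-fluorophenyl member's reaction forwards together with the methyl member's backwards.

On going from the gas phase to the conductor-like model of toluene the reaction energy of the methyl member shifts by +1.2 kcal/mol, the one of the 3-fluorophenyl member by +1.3 kcal/mol; the difference reads +1.2 kcal/mol in the gas phase and +1.3 kcal/mol in the conductor-like model of toluene and so changes by 0.1 kcal/mol.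

In this class, where 320 pairs of 264 reactions are counted, the median shift of a reaction energy is 1.3 kcal/mol in size, the median change of a difference 0.2 kcal/mol; eight in ten differences change by 0.4 kcal/mol or less; a lower member is named in the gas phase in 192 pairs; in the conductor-like model of toluene that member stays lower in 178, gives way in none, and the call is too close in 14; this pair was itself counted.

If the pair is a new one of this class, the difference in the gas phase serves as the estimate in the conductor-like model of toluene, to within 0.4 kcal/mol eight times out of ten; of the 192 ranked pairs the ranking survives in 178; single reaction energies are shifted at least twice as much, 1.3 kcal/mol against 0.2 kcal/mol in the median; agreement between the two settings is counted; the accuracy of the continuum model is a separate matter.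

Held against that rule, this pair's difference changes by 0.1 kcal/mol, within the rule's 0.4 kcal/mol; the methyl member stays the lower member, in the gas phase and in the conductor-like model of toluene.

How often such an estimate holds was counted on some computed cases of the class; for further cases it may hold less often.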